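`[BH3-:6][NH3+:8].C/[CH:5]=[N:4]/C>>[BH2:6][NH2:8].C[CH2:5][NH:4]C`

`[BH3-:6][NH3+:8].C/[N:4]=[CH:5]/c1ccc(Cl)cc1>>[BH2:6][NH2:8].C[NH:4][CH2:5]c1ccc(Cl)cc1`

The two reactions shown share their class: either one, taken from left to right as drawn, is a transfer of two hydrogens from an amine borane to an imine.

One thing differs between the two structures: the group on C5, a methyl group in the methyl member and a 4-chlorophenyl group in the 4-chlorophenyl member. On the left-hand side of each reaction stand two molecules: the amine borane, with formal charges on B6 and N8, H6 on B6 and H8 on N8, and an imine, where C5 is double-bonded to N4. The right-hand side also has two molecules: a neutral molecule of B6 and N8 with two hydrogens on each, and an amine. In both members the right-hand side has H8-N4 and H6-C5, which the left-hand side lacks. H8-N8 and B6-H6 are gone. C5-N4 drops to a single bond. The changed group sits directly on C5, an atom whose bonds change, on both sides: on the left C5 holds it beside the double bond to N4, on the right beside the new bond to the former H6. In the 4-chlorophenyl member a ring carbon is the point of attachment to C5, and the chlorine lies further off, para to that carbon on the ring.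

The structures of reactants and products were optimised once, at B3LYP-D3(BJ)/def2-SVP, and both levels use them; lower means further towards the negative; at 1.0 kcal/mol or less apart, two reaction energies are too close to call; one definition serves both members: right-hand side less left-hand side, taken between the separate, relaxed molecules of the two sides; what is compared throughout is the electronic reaction energy in the gas phase.

The reaction energies at B3LYP/def2-SVP are -26.3 kcal/mol (the methyl member) and -22.5 kcal/mol (the 4-chlorophenyl member): a difference of 3.8 kcal/mol, and the methyl member lies lower.

At B3LYP-D3(BJ)/def2-SVP the reaction energy of the methyl member is -26.5 kcal/mol and that of the 4-chlorophenyl member -23.6 kcal/mol; the methyl member's reaction energy is the lower of the two, by 2.9 kcal/mol.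

The difference, the 4-chlorophenyl member's reaction energy less the methyl member's, is what a formal exchange would cost or give: the 4-chlorophenyl member's reaction forwards together with the methyl member's backwards.

The step from B3LYP/def2-SVP to B3LYP-D3(BJ)/def2-SVP changes the reaction energy of the methyl member by -0.2 kcal/mol and that of the 4-chlorophenyl member by -1.1 kcal/mol; the difference reads +3.8 kcal/mol at B3LYP/def2-SVP and +2.9 kcal/mol at B3LYP-D3(BJ)/def2-SVP and so changes by 0.9 kcal/mol.

From 125 reactions of this class 151 pairs were formed and counted: the median sizes are 0.3 kcal/mol for the shift of a reaction energy and 0.2 kcal/mol for the change of a difference; in eight pairs out of ten the change stays at 0.7 kcal/mol or less; of 97 pairs with a lower member at B3LYP/def2-SVP, that member is still the lower at B3LYP-D3(BJ)/def2-SVP in 89, the other one in none, and the call is too close in 8; this pair was itself counted.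

For a pair of the class that was not counted, the difference at B3LYP/def2-SVP is kept as the estimate at B3LYP-D3(BJ)/def2-SVP, with 0.7 kcal/mol either way covering eight cases out of ten; in 89 of the 97 ranked pairs the lower member stays the same; single reaction energies are shifted more, but less than twice as much: 0.3 kcal/mol against 0.2 kcal/mol in the median; agreement between the two settings is counted; the accuracy of either level is a separate matter.

This pair's own difference changes by 0.9 kcal/mol between the two settings, outside the rule's 0.7 kcal/mol; at B3LYP/def2-SVP as at B3LYP-D3(BJ)/def2-SVP, the lower reaction energy belongs to the methyl member.

How often such an estimate holds was counted on some computed cases of the class; for further cases it may hold less often.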